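In `COC[C:7]#[N+:3][S-:1].Clc1cccc([C:4]#[N:2])c1>>COC[c:7]1[n:3][s:1][c:4](-c2cccc(Cl)c2)[n:2]1` the bonds to make are C7-N2 and S1-C4. No atom loses a bonded partner as drawn. C7-N3 is drawn triple on the left and as a ring bond on the right, and so is N2-C4. In the first molecule, N3 carries a formal plus charge and S1 a formal minus, and C7 bears the methoxymethyl group. The second molecule is a chlorinated benzene ring with the cyano group, C4 and N2, attached to it. S1 joins C4 and C7 joins N2, so a ring closes. The product has a five-membered ring holding one sulfur, two nitrogens and two carbons. The step drawn here, read from left to right, is a 1,3-dipolar cycloaddition of a nitrile sulfide to a cyano group.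

For anyone planning this reaction, the open matters are plain. How high is the pass between the two starting molecules and the ring? And how far does that figure differ when the same structures are scored by another method? The saddle point and the minima on both sides were optimised at B3LYP-D3(BJ)/def2-SVP, and every other level here is a single point on those geometries. Unless something else is named, barriers are counted from the separated molecules and given in electronic energy, in the gas phase, at B3LYP-D3(BJ)/def2-SVP. For the geometry's own level, the calculation has a barrier that comes to 2.5 kcal/mol above the separated molecules, in electronic energy at B3LYP-D3(BJ)/def2-SVP in the gas phase.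

Now the same saddle point at the other levels, one functional at a time. The first functional comes with two basis sets, and with the one the calculation arrives at a barrier that comes to 7.4 kcal/mol above the separated molecules, in electronic energy at M06-2X/6-311+G(d,p)//B3LYP-D3(BJ)/def2-SVP in the gas phase. With the other basis set, the same structures carry a barrier that comes to 8.3 kcal/mol above the separated molecules, in electronic energy at M06-2X/def2-TZVP//B3LYP-D3(BJ)/def2-SVP in the gas phase. Another functional on these structures yields a barrier that comes to 6.3 kcal/mol above the separated molecules, in electronic energy at ωB97M-V/def2-TZVP//B3LYP-D3(BJ)/def2-SVP in the gas phase. The remaining level brings a barrier that comes to 1.6 kcal/mol above the separated molecules, in electronic energy at PBE0-D3(BJ)/def2-SVP//B3LYP-D3(BJ)/def2-SVP in the gas phase, and alongside it stands a barrier that comes to 11.8 kcal/mol above the complex of the two partners, in electronic energy at PBE0-D3(BJ)/def2-SVP//B3LYP-D3(BJ)/def2-SVP in the gas phase. Keep basis-set superposition in mind: with a double-zeta basis, partners that sit close use each other's basis functions, so the complex and the saddle point both come out a few kcal/mol too low relative to the separated molecules.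

A planner also looks at the other end of the path: what lies between the starting molecules and the finished ring? The geometry's own level gives a reaction energy that comes to -55.0 kcal/mol between the separate, relaxed molecules of the two sides, in electronic energy at B3LYP-D3(BJ)/def2-SVP in the gas phase. The first of the other levels gives a reaction energy that comes to -52.3 kcal/mol between the separate, relaxed molecules of the two sides, in electronic energy at M06-2X/6-311+G(d,p)//B3LYP-D3(BJ)/def2-SVP in the gas phase, and its second basis set gives a reaction energy that comes to -53.4 kcal/mol between the separate, relaxed molecules of the two sides, in electronic energy at M06-2X/def2-TZVP//B3LYP-D3(BJ)/def2-SVP in the gas phase. The next level gives a reaction energy that comes to -58.7 kcal/mol between the separate, relaxed molecules of the two sides, in electronic energy at ωB97M-V/def2-TZVP//B3LYP-D3(BJ)/def2-SVP in the gas phase, and the remaining one a reaction energy that comes to -65.0 kcal/mol between the separate, relaxed molecules of the two sides, in electronic energy at PBE0-D3(BJ)/def2-SVP//B3LYP-D3(BJ)/def2-SVP in the gas phase.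

Last comes the difference each level makes for the barrier against the geometry's own number, taken in the same order. Going from B3LYP-D3(BJ)/def2-SVP to M06-2X/6-311+G(d,p)//B3LYP-D3(BJ)/def2-SVP, in electronic energy in the gas phase, raises the barrier, counted from the separated molecules, by 4.9 kcal/mol. With the second basis set, going from B3LYP-D3(BJ)/def2-SVP to M06-2X/def2-TZVP//B3LYP-D3(BJ)/def2-SVP, in electronic energy in the gas phase, raises the barrier, counted from the separated molecules, by 5.8 kcal/mol. For the next functional, going from B3LYP-D3(BJ)/def2-SVP to ωB97M-V/def2-TZVP//B3LYP-D3(BJ)/def2-SVP, in electronic energy in the gas phase, raises the barrier, counted from the separated molecules, by 3.8 kcal/mol. For the remaining level, going from B3LYP-D3(BJ)/def2-SVP to PBE0-D3(BJ)/def2-SVP//B3LYP-D3(BJ)/def2-SVP, in electronic energy in the gas phase, moves the barrier, counted from the separated molecules, by 0.9 kcal/mol: the two values count as about the same.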